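How high is the barrier when an aryl group on palladium joins the alkene held on the same metal? Here is the step on our board: `[Pd:1]<-1([c:5]2ccccc2C(OCC[C@H](C)n2ncnc2)=O)(<-[CH2:2]=[CH:3]1C(=O)OC)([Br:4])<-[P:6](C)(C)c1ccccc1>>[Pd:1]<-12([Br:4])(<-[c:5]3([CH2:2][C@@H:3]2C(=O)OC)c(ccc[cH]31)C(=O)OCC[C@H](C)n1ncnc1)<-[P:6](C)(C)c1ccccc1`. The step is an insertion of an alkene into a bond between palladium and an aryl carbon. We start at the metal, where C5 of a benzene ring sits on Pd1, and the ring carbon bonded to C5 carries an ester whose chain ends in a triazole ring. Energies and coordinates were taken from OrbMol v2 (a neural network potential). At the start Pd1 holds dimethylphenylphosphine and bromide. The remaining place on Pd1 goes to the alkene C2-C3, with a methyl ester on C3. On Pd1, C5 lies opposite Br4 at the start and C3 opposite P6 at the end, and no rearranged form was computed. The alkene starts in the plane of the other ligands, so no turn from an upright form is in the barrier. As drawn, C5-C2 forms, Pd1-C2 breaks and Pd1-C5 loosens. The ring that moved stays on Pd1 at the end, side-on through C5 and its neighbour. Now we hand the board to the forecaster.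

The forecaster had the drawing, the kind of step, the method and a note on the starting form, but no number. The forecaster took the metal for a neutral square-planar palladium centre whose alkene already sat beside the aryl group, a geometry ready for migration with no prior rearrangement. The forecaster judged that the aryl group went to the unsubstituted end C2 and that C3 stayed on the metal, reasoning that the electron-poor acrylate left its terminal carbon open to the nucleophilic aryl and that the adjacent ester stabilised the new metal alkyl. A neutral metal carrying a bromide donor seemed less electrophilic than a cationic analogue, while the phosphine opposite the alkene weakened the alkene's hold only moderately and the withdrawing ester made the alkene a good acceptor. The ester on the aryl ring added some crowding, yet it also tilted the ring out of the coordination plane, the orientation migration requires, and together these factors pointed to a barrier of middling height. The forecaster weighed a carbon-carbon sigma bond and a metal-alkyl bond gained against a pi bond and a metal-aryl bond lost, with the ipso and ortho ring carbons partly filling the open site, and judged the step clearly downhill. At the saddle it pictured a cycle through Pd1, C5, C2 and C3 with the forming bond still fairly long and Pd1-C5 only slightly stretched, the aryl staying on the metal through its migrating orbital.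

Now we walk the computed path, bond by bond. C5-C2 reads 1.94 Å at the top, against 2.68 Å at the outset and 1.53 Å at the finish. Pd1-C5 goes from 2.02 Å at the outset to 2.12 Å at the top. Pd1-C2 comes to 2.34 Å at the top, against 2.38 Å at the outset and 2.70 Å at the finish. C3-C2 runs from 1.35 Å through 1.43 Å at the top to 1.52 Å. Pd1-C3 passes from 2.11 Å at the top to 2.06 Å at the finish. Pd1-P6 comes to 2.32 Å at the top, against 2.27 Å at the outset and 2.39 Å at the finish. At the top Pd1-Br4 stands at 2.47 Å; it is 2.54 Å at the outset and 2.45 Å at the finish. OrbMol v2 approximates ωB97M-V/def2-TZVPD, and a small network trained at this level on similar steps corrected its electronic energies. Now we write the energies on the board. The scale is gas-phase electronic energy, from the starting minimum. We find a saddle point 14.0 kcal/mol above the start. The barrier is that of one starting conformer. For the barrier the guess stood at 16.5 kcal/mol, 2.5 kcal/mol too high. The step ends 2.8 kcal/mol below its start. The guess for the end minus the start, -12.0 kcal/mol, ended up 9.2 kcal/mol too low. Last, we set the forecast's geometry beside the computed one. For C5-C2 in the transition structure the guess was 2.05 Å, 0.11 Å too long. The guess for Pd1-C5 at the saddle, 2.08 Å, proved 0.04 Å too short.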